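`CO[c:5]1[cH:8][cH:2]c(=O)o[cH:3]1.CO[C:7]#[C:4]C>>CO[C:5]1=[CH:8][C@@H:2]2C(=O)O[C@H:3]1[C:4](C)=[C:7]2OC`

`CO[c:5]1[cH:8][cH:2]c(=O)o[cH:3]1.C[C:4]#[C:7]Br>>CO[C:5]1=[CH:8][C@H:2]2C(=O)O[C@@H:3]1[C:4](C)=[C:7]2Br`

Taken from left to right as drawn, each of the two reactions is a Diels-Alder reaction of a 2-pyrone with an alkyne.

Only one thing differs between the two reactions: the group on C7 of the alkyne, a methoxy group in the methoxy member and a bromine atom in the bromo member. Left-hand side of each: two molecules, the pyrone, with a methoxy group of its own on C5, and the alkyne, whose C4 bears a methyl group. Right-hand side of each: one bridged bicyclic molecule, with the ring ester spanning the bridgeheads C2 and C3. The new bonds are C2-C7 and C3-C4, the same two in both reactions, and they tie the alkyne carbons to the pyrone carbons C2 and C3. Nothing breaks as drawn. Bond orders change in the drawing: C5-C3 drops to a single bond, C2-C8 drops to a single bond, and C8-C5 rises to a double bond. C7-C4 is a triple bond on the left and a double bond on the right. Now the changed group: on the left-hand side it sits on C7, an alkyne carbon and one of the atoms whose bonds change. On the right-hand side it sits on that same C7, now a ring carbon double-bonded to C4 and single-bonded to the bridgehead C2.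

The same structures, those optimised at B3LYP-D3(BJ)/def2-SVP, are used at both levels; either member's reaction energy is a difference between the separate, relaxed molecules of the two sides: right-hand side less left-hand side; the reaction energies compared are electronic ones, for the gas phase; lower means further towards the negative; at 1.0 kcal/mol or less apart, two reaction energies are too close to call.

The methoxy member's reaction energy at M06-2X/def2-TZVP amounts to -45.3 kcal/mol, the bromo member's to -44.4 kcal/mol: a difference of 0.9 kcal/mol, too close to call.

At ωB97M-V/def2-TZVP the methoxy member shows a reaction energy of -51.7 kcal/mol, the bromo member one of -50.4 kcal/mol; the two differ by 1.3 kcal/mol, with the methoxy member the lower.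

The bromo member's reaction energy less the methoxy member's equals the energy of an exchange on paper, in which the bromo member's reaction runs forwards and the methoxy member's backwards.

The step from M06-2X/def2-TZVP to ωB97M-V/def2-TZVP changes the reaction energy of the methoxy member by -6.4 kcal/mol and that of the bromo member by -6.0 kcal/mol; the difference reads +0.9 kcal/mol at M06-2X/def2-TZVP and +1.3 kcal/mol at ωB97M-V/def2-TZVP and so changes by 0.4 kcal/mol.

For 533 counted pairs from 315 reactions of the class, the median shift of a reaction energy is 4.8 kcal/mol in size, the median change of a difference 0.5 kcal/mol; eight in ten differences change by 0.8 kcal/mol or less; a lower member is named at M06-2X/def2-TZVP in 421 pairs; at ωB97M-V/def2-TZVP that member stays lower in 389, gives way in none, and the call is too close in 32; the pairs counted for the class include this pair.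

For one more pair from the class, estimate the difference at ωB97M-V/def2-TZVP by the one at M06-2X/def2-TZVP; eight times out of ten the two lie within 0.8 kcal/mol; the lower member stays the lower in 389 of 421 pairs that can be ranked; a difference changes by 0.5 kcal/mol in the median, a reaction energy on its own shifts by 4.8 kcal/mol: at least twice as much; the 0.8 kcal/mol reflects how the differences scatter, not how accurate either level is.

Carried over unchanged, this pair's difference would be off by 0.4 kcal/mol, within the 0.8 kcal/mol allowed; and a ranking is possible at ωB97M-V/def2-TZVP (the methoxy member lower) but not at M06-2X/def2-TZVP.

How often such an estimate holds was counted on some computed cases of the class; for further cases it may hold less often.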